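`C[CH2:5][OH:9].C[C@H](c1cc(F)cc(F)c1)[CH:4]=[O:1]`

In the alcohol, C5 bears a methyl group, the hydroxyl oxygen O9 and the hydrogen H5, and O9 bears H9. In the aldehyde, C4 is doubly bonded to O1 and joined to a carbon that carries a methyl group and a difluorophenyl ring. The step as drawn is `C[CH2:5][OH:9].C[C@H](c1cc(F)cc(F)c1)[CH:4]=[O:1]>>C[CH:5]=[O:9].C[C@H](c1cc(F)cc(F)c1)[CH2:4][OH:1]`. As drawn, from left to right, this step is an uncatalysed transfer of two hydrogens from an alcohol to a carbonyl group. The bonds H5-C5 and O9-H9 break, and the bonds H5-C4 and H9-O1 form. C5-O9 gains double-bond character, and C4-O1 drops to a single bond.

The forecaster pictured both hydrogens moving in one event. The forecaster reasoned that this transfer should be intrinsically slow, since no metal or acid would polarise the carbonyl. It reasoned that the transition state would have to stretch a strong carbon-hydrogen bond while the new one was only partly made. The forecaster expected the two fluorines to make C4 slightly more electrophilic and to trim the barrier. For the overall balance, the forecaster reasoned that one alcohol and one aldehyde would simply become another alcohol and another aldehyde. It expected the more substituted carbon beside the carbonyl to stabilise the starting aldehyde slightly. The step should then run slightly uphill.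

How high does the saddle point stand? Throughout, unless something else is named, barriers are counted from the separated molecules and given in electronic energy, in the gas phase, at ωB97M-V/def2-TZVP//B3LYP-D3(BJ)/def2-SVP. The calculation arrives at a barrier of 26.8 kcal/mol in electronic energy above the separated molecules at ωB97M-V/def2-TZVP//B3LYP-D3(BJ)/def2-SVP in the gas phase. The blind forecast of 42.0 kcal/mol for the barrier in electronic energy above the separated molecules at ωB97M-V/def2-TZVP//B3LYP-D3(BJ)/def2-SVP in the gas phase was 15.2 kcal/mol too high.

The same saddle point can be quoted in other kinds of energy. The vibrational correction brings a barrier of 24.2 kcal/mol in electronic energy with zero-point energy above the separated molecules at ωB97M-V/def2-TZVP//B3LYP-D3(BJ)/def2-SVP in the gas phase. Thermal terms then yield a barrier of 23.4 kcal/mol in enthalpy above the separated molecules at ωB97M-V/def2-TZVP//B3LYP-D3(BJ)/def2-SVP in the gas phase. Passing to free energy leads to a barrier of 36.2 kcal/mol in free energy (harmonic, 1 atm) above the separated molecules at ωB97M-V/def2-TZVP//B3LYP-D3(BJ)/def2-SVP in the gas phase. The treatment of low modes after Grimme places the entropy of each vibration between that of a harmonic oscillator and that of a free rotor, the softer the vibration, the closer to the rotor, while zero-point energy and enthalpy stay harmonic. With that treatment the saddle point stands at a barrier of 37.2 kcal/mol in free energy (low modes after Grimme, 1 atm) above the separated molecules at ωB97M-V/def2-TZVP//B3LYP-D3(BJ)/def2-SVP in the gas phase. The standard state is the remaining choice, and it brings a barrier of 34.3 kcal/mol in free energy (harmonic, 1 M) above the separated molecules at ωB97M-V/def2-TZVP//B3LYP-D3(BJ)/def2-SVP in the gas phase. Its counterpart with the treatment of low modes is a barrier of 35.3 kcal/mol in free energy (low modes after Grimme, 1 M) above the separated molecules at ωB97M-V/def2-TZVP//B3LYP-D3(BJ)/def2-SVP in the gas phase.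

Where does the step lead? The path shows a reaction energy of -0.7 kcal/mol in electronic energy between the minima at the two ends of the path at B3LYP-D3(BJ)/def2-SVP in the gas phase. It also shows a reaction energy of -1.2 kcal/mol in electronic energy between the minima at the two ends of the path at ωB97M-V/def2-TZVP//B3LYP-D3(BJ)/def2-SVP in the gas phase. The step has a reaction energy of -0.4 kcal/mol in electronic energy between the separate, relaxed molecules of the two sides at ωB97M-V/def2-TZVP//B3LYP-D3(BJ)/def2-SVP in the gas phase. The blind forecast of 1.5 kcal/mol for the reaction energy in electronic energy between the separate, relaxed molecules of the two sides at ωB97M-V/def2-TZVP//B3LYP-D3(BJ)/def2-SVP in the gas phase was 1.9 kcal/mol too high, which counts as a hit.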